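The ring of atoms in which the bonds change is read from the reaction as drawn: `[CH2:5]=[S+:4][O-:9].O=C(c1ccco1)[CH:7]=[CH2:2]>>O=C(c1ccco1)[C@H:7]1[O:9][S:4][CH2:5][CH2:2]1`. The step drawn here, read from left to right, is a 1,3-dipolar cycloaddition of a sulfine (a thiocarbonyl oxide) to an alkene. On the left stand two separate molecules. The sulfine `[CH2:5]=[S+:4][O-:9]` is a chain of three atoms, C5, S4 and O9, with a double bond from the methylene carbon C5 to S4, a positive formal charge on S4 and a negative formal charge on O9. The alkene `[CH2:2]=[CH:7]C(=O)c1ccco1` is a ketone: its carbonyl carbon joins a furan ring, at the ring carbon next to the furan oxygen, to a vinyl group, whose double bond runs between C7 and the methylene end C2. On the right stands one molecule, `O=C(c1ccco1)[C@@H:7]1[CH2:2][CH2:5][S:4][O:9]1`, with a saturated ring of five atoms in which O9 and S4 are neighbours. The new bonds are C5-C2, between the two methylene carbons, and O9-C7, from the oxygen of the sulfine to the alkene carbon that carries the carbonyl group. C5-S4 drops to a single bond, and C2-C7 drops to a single bond. The formal charges on S4 and O9 are gone in the product. C7 is a stereocentre in the product, drawn with one configuration. The level is B3LYP-D3(BJ)/def2-SVP in the gas phase, for geometries and harmonic frequencies too; in this class two molecules become one; both reaction energies are differences between the separate, relaxed molecules of the two sides, product side less reactant side; each species counts as an ideal gas at 1 atm, 298.15 K. The correction of this step is +17.9 kcal/mol: its reaction energy is -45.0 kcal/mol in electronic energy and -27.1 kcal/mol in free energy. +14.0 kcal/mol is the entropy term by itself: two freely moving molecules have become one, which trades translation and rotation for vibration; zero-point energy and thermal enthalpy make up the other +3.9 kcal/mol of the correction. Whatever the class, over 22,021 computed steps in which two molecules become one, the largest with 28 non-hydrogen atoms, the middle one of the corrections is +18.1 kcal/mol; four in five stay between +16.1 kcal/mol and +19.7 kcal/mol; where no class is known, add 18.1 kcal/mol to the electronic reaction energy and keep a margin of 2.0 kcal/mol. That margin comes from the classes counted, most of them cycloadditions, and does not hold for every class: many steps that join two molecules add only about 15 kcal/mol. For the 512 steps counted in this class alone the correction has a median of +18.6 kcal/mol and spans +17.7 kcal/mol to +19.7 kcal/mol in four cases of five; the step told here stands inside that range. The reaction energy in free energy of a further step of this class is estimated by its electronic reaction energy plus 18.6 kcal/mol, the margin being 1.1 kcal/mol, as far as that range reaches from the median; neither margin says how accurate a reaction energy is at this level: each measures the spread of the correction. Here the rule by the count of molecules yields -26.9 kcal/mol and the calculation -27.1 kcal/mol: a gap of 0.2 kcal/mol, inside that rule's margin of 2.0 kcal/mol. By the class's rule the estimate is -45.0 kcal/mol plus 18.6 kcal/mol, or -26.4 kcal/mol: a gap of 0.7 kcal/mol to the computed -27.1 kcal/mol, inside that rule's margin of 1.1 kcal/mol; the nearer estimate is the coarser one. Oxidised sulfur needs a larger basis than def2-SVP. With the geometries unchanged, a better level, ωB97M-V/def2-TZVP, gives this step an electronic reaction energy of -35.4 kcal/mol.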